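`C[C@@H:5]1[CH2:4][C@@H:2]2[CH:7]=[CH:8][C@H:6]1[CH:1]=[CH:3]2>>C[CH:5]=[CH2:4].[cH:2]1[cH:7][cH:8][cH:6][cH:1][cH:3]1`

`COC(=O)[C@H:5]1[CH2:4][C@@H:2]2[CH:7]=[CH:8][C@H:6]1[CH:1]=[CH:3]2>>COC(=O)[CH:5]=[CH2:4].[cH:2]1[cH:7][cH:8][cH:6][cH:1][cH:3]1`

Read from left to right, both reactions drawn here are of one class: each is a retro-Diels-Alder loss of an alkene from a bicyclooctadiene to an arene.

One swap separates the two structures: the methyl member has a methyl group on C5, and the methoxycarbonyl member has a methoxycarbonyl group there, an ester bound to C5 through its carbonyl carbon. The group sits right on a reacting atom: C5 is one end of a breaking bond. The rest of the drawing is shared, and the bond changes are the same in both reactions. Each reactant has C2 and C6 as bridgeheads, joined by three bridges: C7 and C8 with a double bond between them, C3 and C1 with another, and the saturated pair C4 and C5. C4 is a methylene bonded to C2; C5 is bonded to C6 and holds one hydrogen beside the group. C2-C4 breaks and C6-C5 breaks, cutting the saturated bridge free from both bridgeheads. No new bond joins atoms that were apart. C5-C4 rises to a double bond. C2, C7, C8, C6, C1 and C3 stay joined in their ring and end up as benzene, `c1ccccc1`, in both reactions. The other product is the freed alkene with the group still on C5: propene, `C=CC`, for the methyl member and methyl acrylate, `C=CC(=O)OC`, for the methoxycarbonyl member.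

Either member's barrier starts from the reactant at its lowest located minimum; one set of geometries, from B3LYP-D3(BJ)/def2-SVP, serves both kinds of energy, and the harmonic frequencies come from there too; at 1.0 kcal/mol or less a gap counts as too close to call; the numbers compared are barriers at B3LYP-D3(BJ)/def2-SVP in the gas phase; a free energy here means 298.15 K and an ideal gas at 1 atm for every molecule.

In electronic energy the calculation gives 28.5 kcal/mol for the methyl member and 22.6 kcal/mol for the methoxycarbonyl member; the gap is 5.9 kcal/mol, and the lower barrier is the methoxycarbonyl member's.

In free energy the barrier is 25.5 kcal/mol for the methyl member and 20.3 kcal/mol for the methoxycarbonyl member; the gap is 5.2 kcal/mol, and the lower barrier is the methoxycarbonyl member's.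

The change from electronic energy to free energy moves the methyl member's barrier by -3.0 kcal/mol and the methoxycarbonyl member's by -2.3 kcal/mol; taken as the methoxycarbonyl member's barrier less the methyl member's, the gap is -5.9 kcal/mol in electronic energy and -5.2 kcal/mol in free energy, a move of 0.7 kcal/mol.

With 130 pairs of 110 reactions of this class counted, the same change of the kind of energy moves a barrier by 2.9 kcal/mol in the median and a pair's gap by 0.2 kcal/mol, sizes without sign; eight of ten gaps move by 0.6 kcal/mol or less; of the 61 pairs whose gap is called in electronic energy, the order in free energy is the same in 60, the reverse in none and too close to call in 1; this pair is one of those counted.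

As for a further pair of this class, the gap in electronic energy stands for the gap in free energy, give or take 0.6 kcal/mol in eight cases of ten; against a gap's 0.2 kcal/mol, a barrier's own median move is 2.9 kcal/mol: twice as much or more; none of these numbers says how accurate the harmonic treatment is.

With 0.7 kcal/mol, the move of this pair's gap lies beyond the allowance of 0.6 kcal/mol; the order of the two holds, with the methoxycarbonyl member the lower in electronic energy as in free energy.

How often such an estimate holds was counted on some computed cases of the class; for further cases it may hold less often.

With the geometries unchanged, a better level, ωB97M-V/def2-TZVP, gives electronic barriers of 35.5 kcal/mol for the methyl member and 30.0 kcal/mol for the methoxycarbonyl member.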